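The groups at the reacting atoms can be read off the reaction as drawn: `[CH3:5][OH:8].CCC[N:7]=[C:2](C)C>>[CH2:5]=[O:8].CCC[NH:7][CH:2](C)C`. As drawn, from left to right, this step is an uncatalysed transfer of two hydrogens from an alcohol to an imine. The alcohol is methanol: a single carbon, C5, joined to the hydroxyl oxygen O8. C5 carries three hydrogens, H5 among them, and no carbon substituent; O8 carries H8 as its one hydrogen. The imine has its double bond between N7 and C2. N7 bears a straight propyl chain and no hydrogen. C2 bears two methyl groups and no hydrogen, so carbon occupies both of its remaining positions. Both molecules are uncharged, and neither contains a ring.

Of the hydrogens on the left, two change their partners: H5 on carbon and H8 on oxygen, which stand on neighbouring atoms of the alcohol. Their new positions are neighbouring atoms as well, the two ends of the imine double bond. H5 goes to carbon and H8 goes to nitrogen. Thus H5-C5 breaks, and O8-H8 breaks. H5-C2 forms, and H8-N7 forms. C5-O8 rises to a double bond, and C2-N7 drops to a single bond. No carbon-carbon bond forms or breaks, and the propyl chain and both methyl groups stand on the same atoms on both sides. New on the right are formaldehyde, whose C5 bears two hydrogens and a double bond to O8, and a secondary amine, whose N7 bears the former H8 and whose C2 bears the former H5 beside its two methyl groups.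

Both barriers count from the separated molecules, at B3LYP-D3(BJ)/def2-SVP, with geometries and harmonic frequencies of that level, as ideal gases at 298.15 K and 1 atm each; in this class two molecules meet at the saddle point. From electronic to Gibbs free energy a barrier adds three changes: zero-point energy, thermal enthalpy, and entropy times minus the temperature. 17.8 kcal/mol in electronic energy, 29.9 kcal/mol in free energy: a correction of +12.1 kcal/mol. The entropy term alone comes to +13.8 kcal/mol: at the saddle point two molecules move as one unit, and free motion has turned into vibration. In the 76 reactions counted for this class the median correction is +10.6 kcal/mol, four in five from +10.0 kcal/mol to +12.3 kcal/mol; here it lies inside that range. What to try on a further reaction of the class: add 10.6 kcal/mol, allow a margin of 1.7 kcal/mol; at least four cases in five stayed inside that. Here: 28.4 kcal/mol by the sum, 29.9 kcal/mol by the calculation: 1.5 kcal/mol apart, inside the margin.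

How often such an estimate holds was counted on some computed cases of the class; for further cases it may hold less often.

B3LYP-D3(BJ)/def2-SVP puts this step's electronic barrier too low: on the same geometries ωB97M-V/def2-TZVP gives 28.6 kcal/mol.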